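Two bonds have to be made in `COC(=O)[CH:6]=[N+:2]=[N-:3].c1ccc([N:7]=[C:4]=[S:5])cc1>>COC(=O)[C@H:6]1[N:2]=[N:3]/[C:4](=[N:7]/c2ccccc2)[S:5]1`: C6-S5 and N3-C4. C6-N2 drops to a single bond, and S5-C4 drops to a single bond. The product carries a five-membered ring of C6, N2, N3, C4 and S5, with the ester group on C6 and the phenyl group on N7, which is joined to C4 by a double bond.

As drawn, from left to right, this step is a 1,3-dipolar cycloaddition of a diazo compound to an isothiocyanate. This way round at the carbon-sulfur double bond is one of several ways in which these two partners could add: at either double bond of the isothiocyanate group, and either way round at each; calculation alone does not settle which way such partners take in an experiment.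

Where do the geometries come from? The saddle point and the minima on both sides were optimised at B3LYP-D3(BJ)/def2-SVP in the gas phase, and each other level here is a single point on those geometries. At the saddle point, five of the six labelled atoms form a ring, and outside it lies C4-N7, which is drawn as a double bond on both sides and changes only in its computed order. Two questions are open. What does each other level do to the barrier? How high is the barrier at each level?

Take the shifts now. For all that comes, read every energy as electronic energy at B3LYP-D3(BJ)/def2-SVP in the gas phase unless the sentence names something else, and every barrier as measured from the separated molecules. Two of the other levels change the basis set alone. With the first of them, from B3LYP-D3(BJ)/def2-SVP to B3LYP-D3(BJ)/6-31G(d)//B3LYP-D3(BJ)/def2-SVP the barrier, counted from the separated molecules, falls by 1.7 kcal/mol; both barriers are in electronic energy in the gas phase. With the second, from B3LYP-D3(BJ)/def2-SVP to B3LYP-D3(BJ)/def2-TZVP//B3LYP-D3(BJ)/def2-SVP the barrier, counted from the separated molecules, rises by 2.0 kcal/mol; both barriers are in electronic energy in the gas phase. The next level keeps that second basis set and brings in another functional. From B3LYP-D3(BJ)/def2-SVP to M06-2X/def2-TZVP//B3LYP-D3(BJ)/def2-SVP the barrier, counted from the separated molecules, rises by 5.3 kcal/mol; both barriers are in electronic energy in the gas phase. The last level returns to the basis set of the geometries, with a third functional. From B3LYP-D3(BJ)/def2-SVP to PBE0-D3(BJ)/def2-SVP//B3LYP-D3(BJ)/def2-SVP the barrier, counted from the separated molecules, moves by 0.9 kcal/mol, which counts as about the same; both barriers are in electronic energy in the gas phase.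

With the shifts told, how high is the barrier itself at each level? In the calculation, the barrier in electronic energy above the separated molecules in the gas phase, always with the saddle point and the minima on both sides as optimised at B3LYP-D3(BJ)/def2-SVP, comes to 26.7 kcal/mol at B3LYP-D3(BJ)/def2-SVP, 25.0 kcal/mol at B3LYP-D3(BJ)/6-31G(d), 28.7 kcal/mol at B3LYP-D3(BJ)/def2-TZVP, 32.0 kcal/mol at M06-2X/def2-TZVP and 25.8 kcal/mol at PBE0-D3(BJ)/def2-SVP.

What remains is the energy between the two ends of the step. For the step as a whole the calculation has a reaction energy of -3.9 kcal/mol between the separate, relaxed molecules of the two sides, in electronic energy at B3LYP-D3(BJ)/def2-SVP in the gas phase. The other levels, in the same order, give a reaction energy of -8.4 kcal/mol between the separate, relaxed molecules of the two sides, in electronic energy at B3LYP-D3(BJ)/6-31G(d)//B3LYP-D3(BJ)/def2-SVP in the gas phase, and then a reaction energy of -2.2 kcal/mol between the separate, relaxed molecules of the two sides, in electronic energy at B3LYP-D3(BJ)/def2-TZVP//B3LYP-D3(BJ)/def2-SVP in the gas phase. Next comes a reaction energy of -5.0 kcal/mol between the separate, relaxed molecules of the two sides, in electronic energy at M06-2X/def2-TZVP//B3LYP-D3(BJ)/def2-SVP in the gas phase. The last entry is a reaction energy of -10.2 kcal/mol between the separate, relaxed molecules of the two sides, in electronic energy at PBE0-D3(BJ)/def2-SVP//B3LYP-D3(BJ)/def2-SVP in the gas phase.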